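`C=C[C:3]#[N+:5][O-:8].CCN(C)[C:9]#[N:6]>>C=C[c:3]1[n:5][o:8][c:9](N(C)CC)[n:6]1`

`C[C:3]#[N+:5][O-:8].CCN(C)[C:9]#[N:6]>>CCN(C)[c:9]1[o:8][n:5][c:3](C)[n:6]1`

Each of the two reactions drawn here, read from left to right, is a 1,3-dipolar cycloaddition of a nitrile oxide to a cyano group.

One group is changed, and nothing else: C3 carries a vinyl group in the vinyl member and a methyl group in the methyl member. That group sits directly on a reacting atom, the carbon of the nitrile oxide. One starting molecule is the nitrile oxide, a chain of C3, N5 and O8, with a triple bond C3-N5, a formal plus charge on N5 and a formal minus charge on O8. The other molecule, identical in both members, is a cyanamide: a cyano group, C9 triple-bonded to N6, with C9 attached to an amine nitrogen that bears one ethyl and one methyl group. Two bonds form, the same two in both members: C3-N6 and O8-C9. No bond breaks outright. C3-N5 and N6-C9 start as triple bonds and end as ring bonds, and the drawn products carry no formal charges. Each product is an oxadiazole, a five-membered ring running C3, N5, O8, C9, N6. C3 keeps its vinyl or methyl group, and C9 keeps the amine nitrogen with its ethyl and methyl groups.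

Every barrier below is an electronic energy in the gas phase; a gap is called only where it is larger than 1.0 kcal/mol; both levels use one set of geometries, optimised at B3LYP-D3(BJ)/def2-SVP; both members' barriers are counted from the separated molecules. At B3LYP-D3(BJ)/def2-SVP one finds a barrier of 6.0 kcal/mol for the vinyl member and of 8.2 kcal/mol for the methyl member: the two lie 2.2 kcal/mol apart, and the vinyl member has the lower barrier. The vinyl member comes to a barrier of 10.5 kcal/mol at ωB97M-V/def2-TZVP, the methyl member to one of 11.4 kcal/mol; the gap, 0.9 kcal/mol, is too close to call. The barriers move by +4.5 kcal/mol for the vinyl member and by +3.2 kcal/mol for the methyl member between B3LYP-D3(BJ)/def2-SVP and ωB97M-V/def2-TZVP; taken as the methyl member's barrier less the vinyl member's, the gap is +2.2 kcal/mol at B3LYP-D3(BJ)/def2-SVP and +0.9 kcal/mol at ωB97M-V/def2-TZVP, a move of 1.3 kcal/mol. Taking the counted pairs of the class together, 60 pairs of 45 reactions, barriers move by 3.9 kcal/mol in the median, gaps by 0.3 kcal/mol, each taken without its sign; in eight of ten pairs the gap moves by 0.6 kcal/mol at most; the order that is called at B3LYP-D3(BJ)/def2-SVP, in 44 pairs, stands at ωB97M-V/def2-TZVP in 40, is turned round in none and is too close to call in 4; this pair is among those counted. With a further pair of the class in view, the gap at B3LYP-D3(BJ)/def2-SVP stands for the gap at ωB97M-V/def2-TZVP, give or take 0.6 kcal/mol in eight cases of ten; a single barrier is another matter: its median move, 3.9 kcal/mol, is at least twice the gap's, 0.3 kcal/mol; none of these numbers says how accurate either level is. The gap of this pair moves by 1.3 kcal/mol, which lies beyond the 0.6 kcal/mol that covers eight cases of ten; the vinyl member has the lower barrier at B3LYP-D3(BJ)/def2-SVP; at ωB97M-V/def2-TZVP the two are too close to call.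

How often such an estimate holds was counted on some computed cases of the class; for further cases it may hold less often.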